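`O=[c:2]1[o:8][n:9][c:6](-[c:7]2cc(F)cc(F)c2)[o:1]1>>O=[C:2]=[O:8].Fc1cc(F)c[c:7]([N:9]=[C:6]=[O:1])c1` is the 3,5-difluorophenyl member, `COc1cc[c:7](-[c:6]2[n:9][o:8][c:2](=O)[o:1]2)cc1>>COc1cc[c:7]([N:9]=[C:6]=[O:1])cc1.O=[C:2]=[O:8]` the 4-methoxyphenyl member. One class holds both reactions shown: taken from left to right as drawn, either one is a loss of carbon dioxide from a dioxazolone to an isocyanate (the Lossen type).

One group separates the two structures: the aryl group on C6, which is 3,5-difluorophenyl in the 3,5-difluorophenyl member and 4-methoxyphenyl in the 4-methoxyphenyl member. Each left-hand side is a single molecule, a five-membered ring of C2, O8, N9, C6 and O1 with a carbonyl oxygen on C2. Each right-hand side is two molecules: carbon dioxide, which holds C2 and O8, and an aryl isocyanate, in which N9 is bonded to C7 and to C6, and C6 to O1. The five-membered ring is gone. In both members one bond is new, C7-N9, and three bonds break: C7-C6, N9-O8 and C2-O1. C6-O1 rises to a double bond, and O8-C2 rises to a double bond. The changed group is attached through C7, one of its own ring atoms and an atom whose bonds change: on the left-hand side C7 is bonded to C6, on the right-hand side to N9. The two fluorine atoms stand on ring positions three and five counted from C7, the methoxy group on position four, further off on both sides.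

A difference of 1.0 kcal/mol or less is too close to call; above that, the lower reaction energy is the more negative or less positive one; in the solvent model no structure is relaxed again: reactants and products stand as optimised in the gas phase; for both members the reaction energy is taken between the separate, relaxed molecules of the two sides, right-hand side less left-hand side; the four reaction energies are electronic energies, computed at B3LYP-D3(BJ)/def2-SVP. In the gas phase the 3,5-difluorophenyl member shows a reaction energy of -42.1 kcal/mol, the 4-methoxyphenyl member one of -38.9 kcal/mol; the two differ by 3.2 kcal/mol, with the 3,5-difluorophenyl member the lower. In a conductor-like polarizable continuum model of toluene, -41.6 kcal/mol is computed as the reaction energy of the 3,5-difluorophenyl member, -38.3 kcal/mol as that of the 4-methoxyphenyl member: a difference of 3.3 kcal/mol, and the 3,5-difluorophenyl member lies lower. Subtracting the 3,5-difluorophenyl member's reaction energy from the 4-methoxyphenyl member's gives the energy of a formal exchange: the 4-methoxyphenyl member's reaction forwards, the 3,5-difluorophenyl member's backwards. The 3,5-difluorophenyl member's reaction energy shifts by +0.5 kcal/mol between the gas phase and the conductor-like model of toluene; the 4-methoxyphenyl member's shifts by +0.6 kcal/mol; that takes the difference from +3.2 kcal/mol to +3.3 kcal/mol: a change of 0.1 kcal/mol. From 190 reactions of this class 269 pairs were formed and counted: by size, reaction energies shift by 0.6 kcal/mol in the median and differences change by 0.1 kcal/mol; eight in ten differences change by no more than 0.3 kcal/mol; ranking is possible in the gas phase for 104 pairs: in the conductor-like model of toluene the ranking comes out the same in 100, opposite in none, too close to call in 4; this pair is part of that count. If the pair is a new one of this class, the difference in the conductor-like model of toluene can be put equal to the one in the gas phase, a rule that is off by 0.3 kcal/mol or less eight times out of ten; the ranking is kept in 100 of 104 ranked pairs; single reaction energies are shifted at least twice as much, 0.6 kcal/mol against 0.1 kcal/mol in the median; the accuracy of the continuum model is not what these counts test. Held against that rule, this pair's difference changes by 0.1 kcal/mol, within the rule's 0.3 kcal/mol; the 3,5-difluorophenyl member stays the lower member, in the gas phase and in the conductor-like model of toluene.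

How often such an estimate holds was counted on some computed cases of the class; for further cases it may hold less often.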